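Start with the groups at the reacting atoms, and read them off the drawing: `C/[N:2]=[C:3](\C1CC1)[CH-:4][N+:5]#[C:1]c1cccc(Cl)c1>>C[n:2]1[c:3](C2CC2)[cH:4][n:5][c:1]1-c1cccc(Cl)c1`. As drawn, from left to right, this step is a ring closure of a C-imidoyl nitrile ylide to an imidazole. What does N2 carry? It has a methyl group and a double bond to C3. C3 bears a cyclopropyl group and a single bond to C4, and C4 carries one hydrogen and a formal negative charge. C4 is bonded to N5, which has a formal positive charge and a triple bond to C1. And C1? Its other substituent is a phenyl ring with chlorine in the meta position. Which atoms are you to join? Trace the chain from N2 through C3, C4 and N5 to C1, and you have five atoms in a row, with N2 and C1 as its two ends. C1-N2 forms between those ends. What becomes of the bonds along the chain? Write the product with alternating double bonds and you can read them off: C3-N2 drops to a single bond, C4-C3 rises to a double bond, and C1-N5 drops to a double bond. What is new in the product is the five-membered ring, with C1 now between N2 and N5 and no formal charge anywhere. Both barriers are electronic energies in the gas phase, counted from the reactant at its lowest located minimum, on geometries from B3LYP-D3(BJ)/def2-SVP. +0.3 kcal/mol: by so much this step's barrier moves from B3LYP-D3(BJ)/def2-SVP, 1.6 kcal/mol, to ωB97M-V/def2-TZVP, 1.9 kcal/mol. In its class the 77 steps computed alike have a median move of -0.5 kcal/mol; eight of ten moves range from -1.1 kcal/mol to +1.0 kcal/mol: this step lies inside that span. A small median move, -0.5 kcal/mol: the allowance is what to mind; the ωB97M-V/def2-TZVP barrier of a next step computed alike is estimated from its B3LYP-D3(BJ)/def2-SVP barrier by adding the class's median, and 1.5 kcal/mol is the allowance: it held in eight of ten or more of these steps. With nothing added this step's barriers at B3LYP-D3(BJ)/def2-SVP and at ωB97M-V/def2-TZVP lie 0.3 kcal/mol apart; adding the median gives 1.1 kcal/mol and leaves 0.8 kcal/mol: within the allowance; on this step the median added makes the miss larger, not smaller. This step does not belong to the 77 steps counted.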